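What has to happen in `COC(=O)C[N:6]=[N+:4]=[N-:1].c1coc(C[C:8]#[CH:7])n1>>COC(=O)C[n:6]1[n:4][n:1][c:8](Cc2ncco2)[cH:7]1`? Two bonds have to form, N6-C7 and N1-C8. In the starting molecules these atoms stand apart: N6 and N1 are the two outer nitrogens of the azide chain of `COC(=O)C[N:6]=[N+:4]=[N-:1]`, and C7 and C8 are the two carbons of the triple bond of `[CH:7]#[C:8]Cc1ncco1`. Nothing in the drawing breaks outright: N4 stays joined to both N6 and N1, and C7 stays joined to C8. The product `COC(=O)C[n:6]1[cH:7][c:8](Cc2ncco2)[n:1][n:4]1` carries a new ring of five atoms, with the ester-bearing chain on N6, a hydrogen on C7 and the methylene carbon on C8.

What differs from member to member? The azide is the same in all four, and C7 carries its hydrogen in each of them. The change sits on the far side of the methylene carbon joined to C8: `C#CCc1ncco1` has the oxazol-2-yl group there, `C#CCF` the fluoro group, `C#CCC(F)F` the difluoromethyl group and `C#CCC(F)(F)F` the trifluoromethyl group. Three members carry fluorine and one carries a ring with oxygen and nitrogen, joined through the ring carbon between those two atoms. Among the three, the fluoro member has its fluorine on the methylene carbon itself, while the difluoromethyl and trifluoromethyl members hold theirs on the next carbon along the chain.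

Does any of this touch the climb to the transition state? Before a number can answer that, the terms of the comparison have to stand. Unless something else is named, an energy here is an electronic energy at ωB97M-V/def2-TZVP on geometries from B3LYP-D3(BJ)/def2-SVP in the gas phase and a barrier is counted from the separated molecules. How high, then, is the climb for each member? In rising order of the barrier in electronic energy above the separated molecules at ωB97M-V/def2-TZVP//B3LYP-D3(BJ)/def2-SVP in the gas phase: the fluoro member, 17.2 kcal/mol; the trifluoromethyl member, 18.4 kcal/mol, and the difluoromethyl member, 19.1 kcal/mol, and the oxazol-2-yl member, 19.1 kcal/mol, about the same. How much room lies between these values? Across the series, the calculation finds a range of 1.9 kcal/mol between the lowest and the highest value of the barrier in electronic energy above the separated molecules at ωB97M-V/def2-TZVP//B3LYP-D3(BJ)/def2-SVP in the gas phase in the series.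

Which other quantity changes from member to member along with the barrier? One candidate at a time is the only honest way to ask. The reaction energy comes up for inspection here. In rising order of the reaction energy in electronic energy between the separate, relaxed molecules of the two sides at ωB97M-V/def2-TZVP//B3LYP-D3(BJ)/def2-SVP in the gas phase: the oxazol-2-yl member, -76.8 kcal/mol, and the trifluoromethyl member, -76.8 kcal/mol, and the fluoro member, -76.4 kcal/mol, and the difluoromethyl member, -76.3 kcal/mol, about the same.

The next thing to know is what the transition state itself looks like, and for that the terms of the bond analysis are needed: charges are IAO charges and bond orders are Wiberg bond orders in the IAO basis, at B3LYP-D3(BJ)/def2-SVP. Where on the path does it stand? The transition state is early in all four members.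

How far have the two new bonds come? N6-C7 stands at 22% of its change in bond order at the transition state of the oxazol-2-yl member, and N1-C8 stands at 21% of its change in bond order. The fluoro member deserves the same check: N6-C7 stands at 23% of its change in bond order at the transition state of the fluoro member, and N1-C8 stands at 20% of its change in bond order. Does either member favour one of its two new bonds? N6-C7 and N1-C8 are about equally far along at the transition state of the oxazol-2-yl member, and N6-C7 and N1-C8 are about equally far along at the transition state of the fluoro member. The two members with fluorine on the next carbon need asking as well. At the transition state of the difluoromethyl member, N6-C7 and N1-C8 are about equally far along, and at the transition state of the trifluoromethyl member, N6-C7 and N1-C8 are about equally far along.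

Percentages of change are one measure, and a plain distance is another. What separates N6 from C7 in each saddle structure? The optimised geometries have an N6-C7 distance of 2.19 Å at the transition state of the oxazol-2-yl member and an N6-C7 distance of 2.15 Å at the transition state of the fluoro member. Beside these stand an N6-C7 distance of 2.17 Å at the transition state of the difluoromethyl member and an N6-C7 distance of 2.17 Å at the transition state of the trifluoromethyl member.

One question remains, and it concerns C8, the reacting atom joined to the methylene carbon in every member. What charge does it carry? The calculation assigns a charge of -0.04 e on C8 at the transition state of the oxazol-2-yl member and a charge of -0.06 e on C8 at the transition state of the fluoro member. Next to them come a charge of -0.04 e on C8 at the transition state of the difluoromethyl member and a charge of -0.05 e on C8 at the transition state of the trifluoromethyl member.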